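How high is the barrier for this palladium alkyl to hand a hydrogen to its metal? We turn to the drawing on the board: `[Pd+:2]<-1(<-[P:4](c2ccccc2)(CC[P:3]1(c1ccccc1)c1ccccc1)c1ccccc1)[CH2:6][CH2:1]c1cccc(S(=O)(Nc2cccc(n2)C)=O)c1C>>[PdH+:2]<-1<-2(<-[CH2:6]=[CH:1]2c2cccc(S(=O)(=O)Nc3cccc(C)n3)c2C)<-[P:3](c2ccccc2)(CC[P:4]1(c1ccccc1)c1ccccc1)c1ccccc1`

What happens here is the loss of a beta hydrogen from a cationic palladium alkyl to the metal. At the outset Pd2 holds P3, P4 and C6, and C6 leads on to C1, which carries an aryl ring with a methyl group at the neighbouring ring position and, beyond that methyl, a sulfonamide whose nitrogen bears a methylpyridine ring. Energies and coordinates were obtained with OrbMol v2, which is a neural network potential. By the drawing, Pd2-H1 forms, and C1-H1 breaks; C1 joins Pd2 as part of the bound alkene. In the starting complex Pd2 bears bis(diphenylphosphino)ethane. The drawing omits it, but at the start H1 and C1 are already held by Pd2, an agostic contact. The complex bears one positive charge, and no counterion was included. At the start C6 stands across Pd2 from P4, at the end the former H1 from P3; rearranged forms were not computed.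

A forecaster saw the kind of step, the drawing and a short note on the start, and no number. It reasoned that the start was already far along the path, with H1 leaning on the cationic metal and C1-H1 stretched, and it pictured only a small slide of H1 from C1 to Pd2 while C1 and C6 tilted into a side-on alkene across a shallow surface. It judged that the rigid chelate kept the site opposite P3 open for H1, and that a hydride facing a phosphorus donor cost some energy, even though the alkene sat better opposite P4 than the alkyl C6 had. It concluded that the hydride-alkene form lay slightly uphill of the agostic form, the positive metal favouring the electron-rich agostic alkyl. It counted the aryl on C1 as a help to the new alkene and to the departure of hydride, though the ortho methyl twisted the ring, limited that help and crowded the alkene against the phenyl groups, while the remote sulfonamide seemed to matter little. It therefore committed to a low barrier, a small positive reaction energy and a late saddle, with Pd2-H1 nearly a full bond and C1-H1 largely broken.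

We take the energies first. OrbMol v2 approximates ωB97M-V/def2-TZVPD, and a small network trained at this level on like steps corrected its electronic energies. The electronic energies include no zero-point energy, and a hydrogen moves in this step. The measure is gas-phase electronic energy, from the starting form. The path makes a climb of 3.8 kcal/mol to the saddle point. One initial conformer lies behind the barrier. The guess for the barrier, 4.0 kcal/mol, turned out 0.2 kcal/mol too high. The end lies 1.5 kcal/mol below the start. On end minus start the forecaster offered 2.0 kcal/mol, which is 3.5 kcal/mol too high.

Now we watch the frame around the metal. Pd2-C1 is 2.31 Å at the outset and 2.25 Å at the top, and at the top Pd2-C6 stands at 2.15 Å; it is 2.04 Å at the outset and 2.31 Å at the finish. At the top C6-C1 measures 1.41 Å; it is 1.50 Å at the outset and 1.36 Å at the finish. Pd2-P3 moves from 2.23 Å through 2.31 Å at the top to 2.36 Å, and Pd2-P4 measures 2.29 Å at the top, against 2.35 Å at the outset and 2.24 Å at the finish.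

We end by following H1 itself. C1-H1 goes from 1.16 Å at the outset to 1.65 Å at the top. The guess of 1.50 Å for C1-H1 in the transition structure turned out 0.15 Å too short. Pd2-H1 is 1.59 Å at the top and 1.57 Å at the finish. The forecast of 1.62 Å for Pd2-H1 at the transition state was 0.03 Å too long.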